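Student: In `C[CH2:9][CH:4]=O.O[NH2:2]>>C[CH3:9].O=[CH:4][NH:2]O`, what has to happen, and how high is the barrier?

Tutor: C9-H2 and C4-N2 have to form, and N2-H2 and C9-C4 have to break. A carbon-hydrogen bond forms, a carbon-nitrogen bond forms, a carbon-carbon bond breaks and a hydrogen-nitrogen bond breaks: this pattern the step shares with the other members of its class, steps that start from two molecules, all from a public data set, all recomputed at one level. Membership goes by the changing bonds and by which of them share an atom, not by what else the molecules bear; the largest member has 10 non-hydrogen atoms.

Let us look at the two molecules as drawn. One is propanal, `C[CH2:9][CH:4]=O`, a chain of three carbons that ends in an aldehyde group. C4 is the aldehyde carbon: it carries a double bond to oxygen, one hydrogen and C9. C9 is a methylene carbon, and it bears two hydrogens and the methyl group at the end of the chain. The other molecule is hydroxylamine, `O[NH2:2]`. Its nitrogen, N2, bears the hydroxyl oxygen and two hydrogens, and one of those hydrogens is H2. Both molecules are neutral as drawn, and neither contains a ring.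

At the saddle point, the reacting atoms C9, H2, N2 and C4 form a ring of four atoms.

The products are two separate molecules. Ethane, `C[CH3:9]`, holds the new C9-H2 bond, and C9 now bears three hydrogens and the methyl carbon. N-hydroxyformamide, `O=[CH:4][NH:2]O`, holds the new C4-N2 bond: C4 now bears oxygen, one hydrogen and N2, while N2 bears C4, the hydroxyl oxygen and one hydrogen.

In this class two molecules meet at the saddle point; its barriers here are measured from the separated molecules, at B3LYP-D3(BJ)/def2-SVP, on that level's own geometries and harmonic frequencies, each gas ideal at 1 atm, 298.15 K. Zero-point energy, thermal enthalpy and entropy all change on the way up; the first two changes, and minus the temperature times the third, make the electronic barrier a free energy of activation. In electronic energy the barrier is 55.9 kcal/mol, in free energy 66.2 kcal/mol: this step's correction comes to +10.3 kcal/mol. +12.9 kcal/mol is the entropy term by itself: where two molecules moved and turned freely, one unit does so at the saddle point, and the rest has become vibration. 88 steps counted for the class: a median correction of +9.7 kcal/mol, four in five between +8.3 kcal/mol and +11.2 kcal/mol; this step's correction lies inside that range. To estimate a further step of this class, add 9.7 kcal/mol to its electronic barrier and expect to be within 1.5 kcal/mol, as for at least four in five counted steps. This step's own sum, 65.6 kcal/mol, misses the computed 66.2 kcal/mol by 0.6 kcal/mol: inside the margin. This step's electronic barrier is better taken from ωB97M-V/def2-TZVP, which on the same geometries gives 63.5 kcal/mol.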